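How far does the barrier of one step differ when the same structures are taken to other levels of theory?

Start with what is drawn: `C[Si](C)(C)[N:6]=[N+:5]=[N-:8].Clc1cccc([C:7]#[CH:9])c1>>C[Si](C)(C)[n:6]1[n:5][n:8][c:7](-c2cccc(Cl)c2)[cH:9]1`. On the azide, the trimethylsilyl group sits on N6, at one end of the chain of three nitrogens. N5 stands in the middle with the formal positive charge, and N8 at the other end carries the formal negative charge and no group at all. On the alkyne, C7 bears the chlorophenyl ring and C9 bears a hydrogen.

As drawn, from left to right, this step is a 1,3-dipolar cycloaddition of an azide to an alkyne.

Two new bonds, N6-C9 and N8-C7, close a five-membered ring in the product, and that ring holds N6, N5, N8, C7 and C9. The trimethylsilyl group stays on N6, and the chlorophenyl ring stays on C7.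

At the saddle point these same atoms form a ring of five atoms. The saddle point and the minima on both sides were optimised at B3LYP-D3(BJ)/def2-SVP, and every other level in this answer is a single point on those geometries. That leaves three open questions. How high is the barrier where the geometries were found? What does each other level give for the same step? And how large is the shift at each of them?

Unless something else is named, an energy here is an electronic energy at B3LYP-D3(BJ)/def2-SVP in the gas phase and a barrier is counted from the separated molecules. For the climb, the calculation finds a 16.9 kcal/mol barrier above the separated molecules, in electronic energy at B3LYP-D3(BJ)/def2-SVP in the gas phase. Between the two sides of the drawing lies a -68.8 kcal/mol reaction energy between the separate, relaxed molecules of the two sides, in electronic energy at B3LYP-D3(BJ)/def2-SVP in the gas phase.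

Now go through the other levels by their names, beginning with the two whose names open like the name of the geometry's own level. The first of these gives a 22.0 kcal/mol barrier above the separated molecules, in electronic energy at B3LYP/6-31G(d)//B3LYP-D3(BJ)/def2-SVP in the gas phase. With that barrier goes a -63.6 kcal/mol reaction energy between the separate, relaxed molecules of the two sides, in electronic energy at B3LYP/6-31G(d)//B3LYP-D3(BJ)/def2-SVP in the gas phase. Set against B3LYP-D3(BJ)/def2-SVP, B3LYP/6-31G(d)//B3LYP-D3(BJ)/def2-SVP raises the barrier, counted from the separated molecules, by 5.1 kcal/mol; both barriers are in electronic energy in the gas phase.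

What about the second of these two? Its climb comes out as a 20.7 kcal/mol barrier above the separated molecules, in electronic energy at B3LYP-D3(BJ)/def2-TZVP//B3LYP-D3(BJ)/def2-SVP in the gas phase. Beside it stands a -60.3 kcal/mol reaction energy between the separate, relaxed molecules of the two sides, in electronic energy at B3LYP-D3(BJ)/def2-TZVP//B3LYP-D3(BJ)/def2-SVP in the gas phase. Set against B3LYP-D3(BJ)/def2-SVP, B3LYP-D3(BJ)/def2-TZVP//B3LYP-D3(BJ)/def2-SVP raises the barrier, counted from the separated molecules, by 3.8 kcal/mol; both barriers are in electronic energy in the gas phase.

Now leave those names behind and turn to the two levels that carry another name altogether, taking the same three questions in the same sequence. One of them yields a 24.8 kcal/mol barrier above the separated molecules, in electronic energy at M06-2X/def2-TZVP//B3LYP-D3(BJ)/def2-SVP in the gas phase. The two sides of the drawing are then separated by a -65.1 kcal/mol reaction energy between the separate, relaxed molecules of the two sides, in electronic energy at M06-2X/def2-TZVP//B3LYP-D3(BJ)/def2-SVP in the gas phase. Set against B3LYP-D3(BJ)/def2-SVP, M06-2X/def2-TZVP//B3LYP-D3(BJ)/def2-SVP raises the barrier, counted from the separated molecules, by 7.9 kcal/mol; both barriers are in electronic energy in the gas phase.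

One level remains for this saddle point. Its climb is a 21.0 kcal/mol barrier above the separated molecules, in electronic energy at ωB97X-D/def2-SVP//B3LYP-D3(BJ)/def2-SVP in the gas phase. Its figure for the two sides is a -75.5 kcal/mol reaction energy between the separate, relaxed molecules of the two sides, in electronic energy at ωB97X-D/def2-SVP//B3LYP-D3(BJ)/def2-SVP in the gas phase. Set against B3LYP-D3(BJ)/def2-SVP, ωB97X-D/def2-SVP//B3LYP-D3(BJ)/def2-SVP raises the barrier, counted from the separated molecules, by 4.1 kcal/mol; both barriers are in electronic energy in the gas phase.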